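Take the step as drawn, `N#C[c:5]1[cH:3][cH:7]o[cH:2]1.C[C:6](c1ncco1)=[S:1]>>C[C@@:6]1(c2ncco2)[C@H:2]2O[C@H:7]([CH:3]=[C:5]2C#N)[S:1]1`, and look at what sits on the reacting atoms. C5 carries the cyano group and stands in a five-membered ring with one oxygen. C2 is bonded to C5 and to that ring oxygen, and C7 is bonded to C3 and to the same oxygen. Now the other molecule: C6 carries a methyl group and an oxazole ring, and it is double-bonded to S1. What has to change? Two bonds form, C2-C6 and C7-S1, so C6 and S1 span C2 and C7 in a new ring. In the product C6-S1, C2-C5 and C3-C7 drop to single bonds and C5-C3 rises to a double bond, with the cyano group still on C5. As drawn, from left to right, this step is a hetero-Diels-Alder reaction of a diene with a thiocarbonyl compound.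

That leaves you with open questions. How high is the barrier? What does the reaction energy come to? And how far do these numbers differ from level to level? The saddle point and the minima on both sides were optimised at B3LYP-D3(BJ)/def2-SVP, and each further level you meet is a single point on those geometries. The setting, unless another is named: electronic energy, B3LYP-D3(BJ)/def2-SVP, the gas phase, with a barrier measured from the separated molecules. For the saddle point, the calculation finds an 8.3 kcal/mol barrier above the separated molecules, in electronic energy at B3LYP-D3(BJ)/def2-SVP in the gas phase. Between the two sides of the step stands a reaction energy that comes to -6.7 kcal/mol between the separate, relaxed molecules of the two sides, in electronic energy at B3LYP-D3(BJ)/def2-SVP in the gas phase.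

Start with a change of basis set: what does B3LYP-D3(BJ)/def2-TZVP give? The step has a 12.5 kcal/mol barrier above the separated molecules, in electronic energy at B3LYP-D3(BJ)/def2-TZVP//B3LYP-D3(BJ)/def2-SVP in the gas phase. Its two sides show a reaction energy that comes to -2.5 kcal/mol between the separate, relaxed molecules of the two sides, in electronic energy at B3LYP-D3(BJ)/def2-TZVP//B3LYP-D3(BJ)/def2-SVP in the gas phase. In electronic energy in the gas phase, the change from B3LYP-D3(BJ)/def2-SVP to B3LYP-D3(BJ)/def2-TZVP//B3LYP-D3(BJ)/def2-SVP raises the barrier, counted from the separated molecules, by 4.2 kcal/mol.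

Now a change of name on the original basis set, PBE0-D3(BJ)/def2-SVP. Here you get a 4.6 kcal/mol barrier above the separated molecules, in electronic energy at PBE0-D3(BJ)/def2-SVP//B3LYP-D3(BJ)/def2-SVP in the gas phase. The step as a whole comes out with a reaction energy that comes to -14.6 kcal/mol between the separate, relaxed molecules of the two sides, in electronic energy at PBE0-D3(BJ)/def2-SVP//B3LYP-D3(BJ)/def2-SVP in the gas phase. In electronic energy in the gas phase, the change from B3LYP-D3(BJ)/def2-SVP to PBE0-D3(BJ)/def2-SVP//B3LYP-D3(BJ)/def2-SVP lowers the barrier, counted from the separated molecules, by 3.7 kcal/mol.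

And M06-2X/6-311+G(d,p)? This one assigns the step a 9.1 kcal/mol barrier above the separated molecules, in electronic energy at M06-2X/6-311+G(d,p)//B3LYP-D3(BJ)/def2-SVP in the gas phase. For the two sides it has a reaction energy that comes to -10.5 kcal/mol between the separate, relaxed molecules of the two sides, in electronic energy at M06-2X/6-311+G(d,p)//B3LYP-D3(BJ)/def2-SVP in the gas phase. In electronic energy in the gas phase, the change from B3LYP-D3(BJ)/def2-SVP to M06-2X/6-311+G(d,p)//B3LYP-D3(BJ)/def2-SVP moves the barrier, counted from the separated molecules, by 0.8 kcal/mol: the two values count as about the same.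

The same basis set returns with ωB97X-D/6-311+G(d,p). The saddle point now stands at a 12.9 kcal/mol barrier above the separated molecules, in electronic energy at ωB97X-D/6-311+G(d,p)//B3LYP-D3(BJ)/def2-SVP in the gas phase. The two sides are separated by a reaction energy that comes to -9.1 kcal/mol between the separate, relaxed molecules of the two sides, in electronic energy at ωB97X-D/6-311+G(d,p)//B3LYP-D3(BJ)/def2-SVP in the gas phase. In electronic energy in the gas phase, the change from B3LYP-D3(BJ)/def2-SVP to ωB97X-D/6-311+G(d,p)//B3LYP-D3(BJ)/def2-SVP raises the barrier, counted from the separated molecules, by 4.6 kcal/mol.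

One level remains, ωB97M-V/def2-TZVP. What does it give? The step has an 11.1 kcal/mol barrier above the separated molecules, in electronic energy at ωB97M-V/def2-TZVP//B3LYP-D3(BJ)/def2-SVP in the gas phase. Its two sides show a reaction energy that comes to -11.5 kcal/mol between the separate, relaxed molecules of the two sides, in electronic energy at ωB97M-V/def2-TZVP//B3LYP-D3(BJ)/def2-SVP in the gas phase. In electronic energy in the gas phase, the change from B3LYP-D3(BJ)/def2-SVP to ωB97M-V/def2-TZVP//B3LYP-D3(BJ)/def2-SVP raises the barrier, counted from the separated molecules, by 2.8 kcal/mol.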